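In `C[C:1](=[CH2:2])[N-:3][N+:7]#[C:9]C1CCC1>>C[C:1]1=[N:3][N:7]=[C:9](C2CCC2)[CH2:2]1` one bond has to be made, C9-C2, and no bond is drawn as breaking. The remaining changes in the drawing are changes of bond order. C1-C2, the double bond of the vinyl end, drops to a single bond. N3-C1 rises to a double bond. C9-N7 is drawn triple in the reactant and double in the product.

The reactant is an open chain. C1 carries a methyl group and the methylene end C2; N3 stands on C1 and bears a formal negative charge; N7 bears a formal positive charge; C9 carries the cyclobutyl ring. C2 and C9 are the two ends of this chain, and the new bond joins them, so a five-membered ring closes with C1, N3, N7, C9 and C2 in it. The product carries neither formal charge.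

As drawn, from left to right, this step is a 1,5-electrocyclisation of an N-vinyl nitrile imine.

What does closing C9-C2 cost, and what energy separates the open chain from the ring? How far do these numbers differ from one level of theory to another? The saddle point and the minima on both sides were optimised at B3LYP-D3(BJ)/def2-SVP, and each other level taken up here is a single point on those structures.

What follows is electronic energy at B3LYP-D3(BJ)/def2-SVP in the gas phase, with each barrier counted from the reactant at its lowest located minimum, wherever nothing else is named. The way from the open chain to the ring passes over a 17.3 kcal/mol barrier above the reactant at its lowest located minimum, in electronic energy at B3LYP-D3(BJ)/def2-SVP in the gas phase. The ring closure as a whole comes with a reaction energy that comes to -39.6 kcal/mol between the reactant and the product, each at its lowest located minimum, in electronic energy at B3LYP-D3(BJ)/def2-SVP in the gas phase.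

Now the other levels, one at a time. The next level, ωB97X-D/def2-SVP, keeps the basis set of the optimisation and replaces the functional. For the closure of C9-C2, these single points give a 17.5 kcal/mol barrier above the reactant at its lowest located minimum, in electronic energy at ωB97X-D/def2-SVP//B3LYP-D3(BJ)/def2-SVP in the gas phase. Across the whole step they give a reaction energy that comes to -47.0 kcal/mol between the reactant and the product, each at its lowest located minimum, in electronic energy at ωB97X-D/def2-SVP//B3LYP-D3(BJ)/def2-SVP in the gas phase. In electronic energy in the gas phase, the change from B3LYP-D3(BJ)/def2-SVP to ωB97X-D/def2-SVP//B3LYP-D3(BJ)/def2-SVP moves the barrier, counted from the reactant at its lowest located minimum, by 0.2 kcal/mol: the two values count as about the same.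

The remaining level, ωB97M-V/def2-TZVP, replaces both the functional and the basis set. Here the step has a 14.3 kcal/mol barrier above the reactant at its lowest located minimum, in electronic energy at ωB97M-V/def2-TZVP//B3LYP-D3(BJ)/def2-SVP in the gas phase. Beside it stands a reaction energy that comes to -50.0 kcal/mol between the reactant and the product, each at its lowest located minimum, in electronic energy at ωB97M-V/def2-TZVP//B3LYP-D3(BJ)/def2-SVP in the gas phase. In electronic energy in the gas phase, the change from B3LYP-D3(BJ)/def2-SVP to ωB97M-V/def2-TZVP//B3LYP-D3(BJ)/def2-SVP lowers the barrier, counted from the reactant at its lowest located minimum, by 3.0 kcal/mol.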